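In `CN1[CH2:3][C:2](Br)=[C:6](C)[CH2:7]1>>Cn1[cH:3][c:2](Br)[c:6](C)[cH:7]1.[H][H]`, a methyl group sits on the ring nitrogen, and that nitrogen is bonded to both reacting carbons, C3 and C7. The step drawn here, read from left to right, is a loss of dihydrogen from a five-membered ring (a 1,4-elimination across the ring). The reactant is a ring of one nitrogen and four carbons, with a carbon-carbon double bond between C2 and C6. C3 bears H3 and a second hydrogen, and its ring neighbour C2 bears a bromine atom. C7 bears H7 and a second hydrogen, and its ring neighbour C6 bears a methyl group. The product side holds two molecules: dihydrogen, and a pyrrole with methyl groups on the nitrogen and on C6, a bromine atom on C2, and one hydrogen each on C3 and C7. The new bond is H3-H7. C3-H3 and C7-H7 are gone. C3-C2 rises to a double bond, C6-C7 rises to a double bond, and C2-C6 drops to a single bond.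

A reaction energy is the difference between the separate, relaxed molecules of the two sides; electronic energies in the gas phase are used throughout; both levels are run on one set of geometries, from B3LYP-D3(BJ)/def2-SVP. For this step the calculation gives a reaction energy of 5.8 kcal/mol at B3LYP/def2-SVP and of 7.7 kcal/mol at B3LYP-D3(BJ)/def2-SVP; that is a shift of +1.9 kcal/mol. Within the class, over 210 counted steps, the median shift is +1.7 kcal/mol and eight of ten fall between +1.4 kcal/mol and +2.1 kcal/mol; among those counted, this step lies inside that span. For a further step of this class, the class's rule gives its reaction energy at B3LYP-D3(BJ)/def2-SVP as the one at B3LYP/def2-SVP plus 1.7 kcal/mol, with a margin of 0.4 kcal/mol, that span's farthest reach from its median; the margin is on the shift between the two levels alone, not on how accurate either level is. Worked on this step, 5.8 kcal/mol plus 1.7 kcal/mol makes 7.5 kcal/mol; at B3LYP-D3(BJ)/def2-SVP the calculation gives 7.7 kcal/mol; the difference, 0.2 kcal/mol, is inside the margin.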